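Notes to self, on what "the barrier" means for this one. The drawing first: `CCC/[C:5](C)=[S+:9]/[O-:2].c1coc([C:8]#[CH:7])n1>>CCC[C@@:5]1(C)[S:9][O:2][C:8](c2ncco2)=[CH:7]1`. C5 carries a propyl group and a methyl group and is double-bonded to S9. S9 carries a formal plus charge and holds O2, which carries a formal minus charge. On the alkyne, C8 bears the oxazole ring through that ring's carbon between oxygen and nitrogen, and C7 is the terminal carbon with its one hydrogen.

The step drawn here, read from left to right, is a 1,3-dipolar cycloaddition of a sulfine (a thiocarbonyl oxide) to an alkyne.

Reading across the arrow, C5-C7 and O2-C8 are the two new bonds. C5-S9 drops to a single bond, and C7-C8 goes from a triple to a double bond as drawn. The product ring has five atoms: C5, S9, O2, C8 and C7.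

Open questions for later me: how high is the barrier, from which starting point is it counted, and how far does the number move with the level of theory and with a continuum medium?

Convention for these notes: barriers are counted from the separated molecules; unless something else is named they are given in electronic energy, in the gas phase, at ωB97M-V/def2-TZVP//B3LYP-D3(BJ)/def2-SVP. On that footing the step has a barrier of 24.0 kcal/mol in electronic energy above the separated molecules at ωB97M-V/def2-TZVP//B3LYP-D3(BJ)/def2-SVP in the gas phase.

Now the starting point. The calculation places the saddle point at a barrier of 27.4 kcal/mol in electronic energy above the complex of the two partners at ωB97M-V/def2-TZVP//B3LYP-D3(BJ)/def2-SVP in the gas phase.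

How far apart are the two zeros at the level of the geometries? Counted from the complex of the two partners the barrier in electronic energy at B3LYP-D3(BJ)/def2-SVP in the gas phase is 7.2 kcal/mol higher than counted from the separated molecules. Keep basis-set superposition in mind: with a double-zeta basis, partners that sit close use each other's basis functions, so the complex and the saddle point both come out a few kcal/mol too low relative to the separated molecules.

Next the level of theory, with the structures left untouched. With the saddle point and the minima on both sides kept as optimised at B3LYP-D3(BJ)/def2-SVP, the barrier in electronic energy above the separated molecules in the gas phase comes to 12.9 kcal/mol at B3LYP-D3(BJ)/def2-SVP, 20.9 kcal/mol at B3LYP/6-31G(d), 18.8 kcal/mol at ωB97X-D/def2-SVP, 25.9 kcal/mol at ωB97X-D/def2-TZVP and 24.0 kcal/mol at ωB97M-V/def2-TZVP.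

Each entry also has its own shift against the level of the geometries. To begin with, in electronic energy in the gas phase, the change from B3LYP-D3(BJ)/def2-SVP to B3LYP/6-31G(d)//B3LYP-D3(BJ)/def2-SVP raises the barrier, counted from the separated molecules, by 8.0 kcal/mol. Next, in electronic energy in the gas phase, the change from B3LYP-D3(BJ)/def2-SVP to ωB97X-D/def2-SVP//B3LYP-D3(BJ)/def2-SVP raises the barrier, counted from the separated molecules, by 5.8 kcal/mol. Then, in electronic energy in the gas phase, the change from B3LYP-D3(BJ)/def2-SVP to ωB97X-D/def2-TZVP//B3LYP-D3(BJ)/def2-SVP raises the barrier, counted from the separated molecules, by 13.0 kcal/mol.

Last come the continuum media, two models for each of two media. For the first medium, going from the gas phase to a conductor-like polarizable continuum model of acetonitrile at B3LYP-D3(BJ)/def2-SVP, in electronic energy, raises the barrier, counted from the separated molecules, by 1.6 kcal/mol, and going from the gas phase to the SMD (solvation model based on density) continuum model of acetonitrile at B3LYP-D3(BJ)/def2-SVP, in electronic energy, raises the barrier, counted from the separated molecules, by 1.1 kcal/mol. For the second, going from the gas phase to a conductor-like polarizable continuum model of toluene at B3LYP-D3(BJ)/def2-SVP, in electronic energy, moves the barrier, counted from the separated molecules, by 1.0 kcal/mol, which counts as about the same, and going from the gas phase to the SMD (solvation model based on density) continuum model of toluene at B3LYP-D3(BJ)/def2-SVP, in electronic energy, raises the barrier, counted from the separated molecules, by 1.1 kcal/mol.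

Where does the step lead? To the ring `CCC[C@:5]1(C)[CH:7]=[C:8](c2ncco2)[O:2][S:9]1`, with O2 on C8 and S9 on C5.

The step shows a reaction energy in electronic energy between the minima at the two ends of the path at ωB97M-V/def2-TZVP//B3LYP-D3(BJ)/def2-SVP in the gas phase that comes to -45.9 kcal/mol.

It also shows a reaction energy in electronic energy between the minima at the two ends of the path at B3LYP-D3(BJ)/def2-SVP in the gas phase that comes to -52.9 kcal/mol.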